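Let us begin with what the forecaster could see: the structures, the bonds that change, the level and the medium. What it could not see was any number of the calculation. You start from the same place, so here is the step as drawn: `CCOC(=O)[C:4]1=[CH:1][C:9](C)(C)[S:7][CH:6]=[CH:3]1>>CCOC(=O)/[C:4]([CH:1]=[C:9](C)C)=[CH:3]/[CH:6]=[S:7]`.

The step drawn here, read from left to right, is a six-electron ring opening of a 2H-thiopyran, in which the bond from sulfur to the saturated ring carbon breaks, to an open-chain thiocarbonyl compound with a cis middle double bond.

Read the drawing with me. The reactant is a six-membered ring that holds one sulfur. S7 is bonded to C6 and to C9, and C9 carries two methyl groups. C4 carries the ethyl ester group. In the ring as drawn, C4 is double-bonded to C1 and C3 is double-bonded to C6. What has to change on the way to the open chain? S7-C9 breaks. S7-C6, C9-C1 and C4-C3 each rise to a double bond. C1-C4 and C3-C6 each drop to a single bond.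

So how high should the barrier be? The forecaster reasoned that the two methyl groups on C9 would ease the cleavage by stabilizing partial radical or cationic character there. Against that, it expected the new carbon-sulfur double bond to be costly, since thioaldehyde pi bonds should be weak. The open chain should then sit above the ring, and the step should be endothermic. In the forecaster's view, that cost and the lost ring conjugation should fix the height of the barrier.

And how far must the breaking bond stretch? The forecaster thought that the pi system could rotate open only once that bond had lengthened considerably.

What should the transition state look like? An uphill step should lean it toward the product. The forecaster also reasoned that the concerted pi reorganization would stop it short of being product-like, and so it judged the saddle point central.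

Now you can open the calculation. The setting, unless another is named: enthalpy, ωB97M-V/def2-TZVP//B3LYP-D3(BJ)/def2-SVP, the gas phase, with a barrier measured from the minimum at the reactant end of the path. For the whole step, the calculation puts a 25.5 kcal/mol reaction energy at ωB97M-V/def2-TZVP//B3LYP-D3(BJ)/def2-SVP in the gas phase, in enthalpy, between the minima at the two ends of the path. The saddle point on that path shows a single imaginary frequency of 249i cm-1, and the path runs in one stage.

How high is the barrier, then? The climb comes to a 31.0 kcal/mol barrier at ωB97M-V/def2-TZVP//B3LYP-D3(BJ)/def2-SVP in the gas phase, in enthalpy, above the minimum at the reactant end of the path. The blind forecast of 30.0 kcal/mol for the barrier in enthalpy above the minimum at the reactant end of the path at ωB97M-V/def2-TZVP//B3LYP-D3(BJ)/def2-SVP in the gas phase turned out 1.0 kcal/mol too low, which counts as a hit.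

Turn now to the breaking bond, where the computed path runs from an S7-C9 distance of 1.86 Å at the reactant end of the path to an S7-C9 distance of 2.65 Å at the transition state. The forecast of 2.40 Å for S7-C9 turned out 0.25 Å too short.

Two conventions apply to everything that comes next, and here is the wording for them: charges are IAO charges and bond orders are Wiberg bond orders in the IAO basis, at B3LYP-D3(BJ)/def2-SVP. Look at the two atoms of the breaking bond. The calculation sets S7 with a charge of 0.16 e at the reactant end of the path beside S7 with a charge of -0.05 e at the transition state. It also sets C9 with a charge of -0.01 e at the reactant end of the path beside C9 with a charge of 0.13 e at the transition state.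

How far has the breaking bond come at the saddle point? S7-C9 has made 75% of its change in bond order. In the optimised structure you find an S7-C9 bond order of 0.27. Around the ring, the bonds drawn double in the open chain show an S7-C6 bond order of 1.56, a C9-C1 bond order of 1.47 and a C4-C3 bond order of 1.40. Beside them stand a C1-C4 bond order of 1.32 and a C3-C6 bond order of 1.37.

The blind forecast that the transition state would be central does not hold: the saddle point is late.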